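`COC(OC)[C@:3]1(C(F)(F)F)[CH2:1][C:2](=O)[O:9]1>>COC(OC)[C:3](C(F)(F)F)=[O:9].O=[C:2]=[CH2:1]`

`CC(=O)OC[C@:3]1(C(F)(F)F)[CH2:1][C:2](=O)[O:9]1>>CC(=O)OC[C:3](C(F)(F)F)=[O:9].O=[C:2]=[CH2:1]`

The two reactions drawn here belong to one class: read from left to right, each is a [2+2] cycloreversion of a beta-lactone to a ketene and a carbonyl compound.

The single change between the two structures is the group on C3: the dimethoxymethyl member carries a dimethoxymethyl group there, one carbon with a hydrogen and two methoxy groups, and the acetoxymethyl member carries an acetoxymethyl group, a methylene carbon with an acetoxy group on it. Each reactant is built on a four-membered lactone ring. Around that ring run C3, the methylene carbon C1, the carbonyl carbon C2 and the ring oxygen O9, which closes back onto C3. C3 also bears a trifluoromethyl group in both members. For both reactions, two bonds break, C1-C3 and O9-C2, and nothing new forms between separate atoms. C1-C2 rises to a double bond, and C3-O9 rises to a double bond. Worth keeping straight: the changed group is attached directly to C3, an atom whose bond to C1 breaks. One product is ketene, made of C1 and C2 with the carbonyl oxygen still on C2. The other product has C3 as a ketone carbon with O9 as its oxygen, flanked by the trifluoromethyl group and the changed group: dimethoxymethyl trifluoromethyl ketone from the dimethoxymethyl member, acetoxymethyl trifluoromethyl ketone from the acetoxymethyl member.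

Gaps of 1.0 kcal/mol or less are left uncalled; both kinds of energy rest on the geometries computed at B3LYP-D3(BJ)/def2-SVP, and the harmonic frequencies are computed there too; all barriers here come from one level, B3LYP-D3(BJ)/def2-SVP, in the gas phase; both members' barriers are counted from the reactant at its lowest located minimum; a free energy here means 298.15 K and an ideal gas at 1 atm for every molecule.

In electronic energy one finds a barrier of 53.3 kcal/mol for the dimethoxymethyl member and of 54.5 kcal/mol for the acetoxymethyl member; between the two lies a gap of 1.2 kcal/mol, the dimethoxymethyl member being the lower.

The dimethoxymethyl member comes to a barrier of 49.9 kcal/mol in free energy, the acetoxymethyl member to one of 51.0 kcal/mol: the two lie 1.1 kcal/mol apart, and the dimethoxymethyl member has the lower barrier.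

Between electronic energy and free energy the two barriers move by -3.4 kcal/mol (the dimethoxymethyl member) and -3.5 kcal/mol (the acetoxymethyl member); the gap between the two, counted as the acetoxymethyl member's barrier less the dimethoxymethyl member's, changes from +1.2 kcal/mol to +1.1 kcal/mol, by 0.1 kcal/mol.

For the 170 pairs counted in this class, which 138 reactions make up, barriers move by 3.4 kcal/mol in the median, gaps by 0.5 kcal/mol, each taken without its sign; in eight of ten pairs the gap moves by 0.8 kcal/mol at most; among the 129 pairs with a called gap in electronic energy the order is the same in free energy for 115, the other way round for none and too close to call for 14; the count holds this pair too.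

Should a further pair of this class come up, carry the gap over from electronic energy to free energy unchanged and allow 0.8 kcal/mol, which covers eight cases of ten; against a gap's 0.5 kcal/mol, a barrier's own median move is 3.4 kcal/mol: twice as much or more; what is counted is how the change of the kind of energy carries through a pair, not the error of the harmonic treatment.

This pair's gap moves by 0.1 kcal/mol, within the 0.8 kcal/mol that eight of ten keep; and the order stands: the lower barrier is the dimethoxymethyl member's in electronic energy and in free energy.

How often such an estimate holds was counted on some computed cases of the class; for further cases it may hold less often.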